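A: Start with the drawn molecule, `C[C:4]1(C)[CH2:2][C:9](=O)[CH2:7]1`. It is a four-membered ring. C4 bears two methyl groups, C9 bears the carbonyl oxygen, and the methylene carbons C2 and C7 sit between them.

B: And the products?

A: The alkene `[CH2:2]=[C:4](C)C` and the ketene `[CH2:7]=[C:9]=O`. C4-C7 breaks and C2-C9 breaks. C4-C2 rises to a double bond, and C7-C9 rises to a double bond. No atom migrates.

B: What would one expect from that alone?

A: A forecaster who saw only the structures reasoned as follows. The forecaster argued that two single bonds are given up for two pi bonds, so the barrier should be high. It reasoned that the doubly alkylated C4 would take on radical or cationic character cheaply, so C4-C7 should lengthen before C2-C9. The forecaster thought that help from the carbonyl oxygen at C9 would arrive later.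

B: And the place of the transition state?

A: The forecaster judged the fragments to lie above the ring in energy, so the transition state was expected to be late. The forecaster inferred from the unequal bonds that the path should run in two stages over one barrier.

B: Then walk the path. Conventions before anything else.

A: For the energies, the level is B3LYP-D3(BJ)/def2-SVP in the gas phase and the energies are given in electronic energy, unless something else is named; a barrier is counted from the minimum at the reactant end of the path. For the bonds, bond orders are Wiberg bond orders in the IAO basis.

B: Where do the two ring bonds stand at the start of the stretch?

A: Look at the bond from C4 to its methylene neighbour and at the bond next to the carbonyl carbon: at 1% of the stretch of the path in which the bonds change the electronic energy at B3LYP-D3(BJ)/def2-SVP in the gas phase is 14.8 kcal/mol above the minimum at the reactant end of the path, with C4-C7 at 1.74 Å (bond order 0.87), C2-C9 at 1.53 Å (0.95).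

B: Now a point on the product side of the stretch. Same two bonds.

A: There, at 73% of that stretch the energy is 41.0 kcal/mol, with C4-C7 at 2.81 Å (bond order 0.09), C2-C9 at 1.93 Å (0.39).

B: What is the sequence of the two breaks?

A: As to the sequence, the blind forecast that C4-C7 would change before C2-C9 along the path holds: along the path C2-C9 lags behind C4-C7.

B: Is that one event or two?

A: The forecast that the path would run in two stages does not hold: along the path the bonds change in one stage.

B: Where does the top of the path lie?

A: In the calculation, the transition state lies at 56% of the stretch of the path in which the bonds change. On its character, the blind forecast that the transition state would be late does not hold: judged by how far the bond changes have come, the transition state is central.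

B: How high is it?

A: The path tops out with a 43.9 kcal/mol barrier in electronic energy above the minimum at the reactant end of the path at B3LYP-D3(BJ)/def2-SVP in the gas phase.

B: Is there a second level on the same geometry?

A: Yes, single points there give a 50.0 kcal/mol barrier in electronic energy above the minimum at the reactant end of the path at ωB97M-V/def2-TZVP//B3LYP-D3(BJ)/def2-SVP in the gas phase.

B: And the height as forecast?

A: Concerning the height at the level of the geometry, the blind forecast of 50.0 kcal/mol for the barrier in electronic energy above the minimum at the reactant end of the path at B3LYP-D3(BJ)/def2-SVP in the gas phase lies 6.1 kcal/mol over the calculated value.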